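Both partners carry their substituents directly on the reacting atoms. In the nitrone `CC(=O)/[CH:6]=[N+:9](/C)[O-:4]`, C6 bears an acetyl group and one hydrogen, and a double bond joins it to N9, which bears a methyl group and a formal positive charge; O4, an end of the dipole, is bonded to N9 alone and bears the formal negative charge. In the imine `C[C:7](C)=[N:3]C(F)(F)F`, C7 bears two methyl groups and no hydrogen, and N3, at the other end of the double bond, bears a trifluoromethyl group. Drawn as a whole, the step is `CC(=O)/[CH:6]=[N+:9](/C)[O-:4].C[C:7](C)=[N:3]C(F)(F)F>>CC(=O)[C@@H:6]1[N:9](C)[O:4][N:3](C(F)(F)F)[C:7]1(C)C`. The step drawn here, read from left to right, is a 1,3-dipolar cycloaddition of a nitrone to an imine. This way round is one of two ways in which these two partners could add; calculation alone does not settle which way such partners take in an experiment. Two bonds form in this step. C6-C7 joins the carbon end of the dipole to the imine carbon, and O4-N3 joins the oxygen end of the dipole to the imine nitrogen. C6-N9 drops to a single bond, and C7-N3 drops to a single bond. At the saddle point the reacting atoms form a ring of five atoms, C6, C7, N3, O4 and N9; the arrangement is exo, with the trifluoromethyl group on N3 pointing away from N9, and s-trans, with the oxygen of the carbonyl group on C6 on the side of its bond to C6 away from the double bond C6-N9. The product `CC(=O)[C@@H:6]1[N:9](C)[O:4][N:3](C(F)(F)F)[C:7]1(C)C` is new in its ring of five atoms, closed by C6-C7 and O4-N3, in which O4 now links two nitrogen atoms and C6 is a stereocentre; the formal charges on N9 and O4 are gone. Harmonic frequencies, geometries and energies all come from B3LYP-D3(BJ)/def2-SVP; ideal gases, 1 atm each, 298.15 K; both barriers are heights above the separated molecules; throughout this class two molecules meet at the saddle point. From electronic to Gibbs free energy a barrier adds three changes: zero-point energy, thermal enthalpy, and entropy times minus the temperature. In free energy the barrier of this step reads 38.6 kcal/mol, in electronic energy 21.7 kcal/mol: they differ by the correction, +16.9 kcal/mol. +16.1 kcal/mol is the entropy term by itself: where two molecules moved and turned freely, one unit does so at the saddle point, and the rest has become vibration. Counted over 65 of the class's steps, the correction has a median of +15.0 kcal/mol; the middle four fifths reach from +14.4 kcal/mol to +15.8 kcal/mol; the step told here lies over that range. Expect a further step's barrier in free energy to be its electronic barrier plus 15.0 kcal/mol, with a margin of 0.8 kcal/mol, as in at least four of five counted steps of the class. The rule's answer for this step is 36.7 kcal/mol, the calculated barrier 38.6 kcal/mol; they part by 1.9 kcal/mol: outside the margin.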